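The forecaster thought at once of the short ether tether in the open chain it was shown. The step as drawn is `CO/[CH:5]=[CH:7]/[CH:6]=[CH:3]/COC/[CH:9]=[CH:2]/C(F)(F)F>>CO[C@H:5]1[CH:7]=[CH:6][C@H:3]2COC[C@@H:9]2[C@H:2]1C(F)(F)F`. As drawn, from left to right, this step is an intramolecular Diels-Alder reaction.

The four carbons C5, C7, C6 and C3 form the diene, with a methoxy group on C5. The double bond between C9 and C2 is the dienophile, with a trifluoromethyl group on C2. A tether of three atoms, carbon, oxygen and carbon, links C3 to C9. Two bonds form, C3-C9 and C5-C2, so a six-membered carbon ring and a five-membered ring holding the oxygen close in the same step. C7-C6 rises to a double bond, while C5-C7, C6-C3 and C2-C9 each drop to a single bond. In the product, C7-C6 is the one double bond left, and the methoxy and trifluoromethyl groups stand on neighbouring carbons of the six-membered ring. The path studied here has a trans ring fusion at the saddle point.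

The forecaster reasoned that the methoxy group would make C3 the most nucleophilic carbon. It reasoned that the trifluoromethyl group would make C9 the most electrophilic carbon, and that the tether would bring these two atoms close. So C3-C9 should be rather short at the saddle point, and C5-C2 should stay long. The forecaster judged that the pairing of the two groups would lower the barrier. It expected the trans arrangement and the place of the trifluoromethyl group to cost some energy in return. The forecaster concluded that the transition state would be central, with one bond advanced and the other lagging.

How close have C3 and C9 come at the saddle point? The optimised structure has a C3-C9 distance of 2.02 Å at the transition state. The forecast of 2.08 Å for C3-C9 was 0.06 Å too long, which counts as a hit.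

The second new bond comes next, with a C5-C2 distance of 2.48 Å. The forecast of 2.55 Å for C5-C2 was 0.07 Å too long, which counts as a hit. For scale, the path ends with a C3-C9 distance of 1.54 Å at the product end of the path and a C5-C2 distance of 1.58 Å.

What does it cost to reach that geometry? Unless something else is named, an energy here is an electronic energy at ωB97M-V/def2-TZVP on geometries from B3LYP-D3(BJ)/def2-SVP in the gas phase, and a barrier is counted from the reactant at its lowest located minimum. The calculation gives a barrier of 26.5 kcal/mol in electronic energy above the reactant at its lowest located minimum at ωB97M-V/def2-TZVP//B3LYP-D3(BJ)/def2-SVP in the gas phase. The blind forecast of 23.0 kcal/mol for the barrier in electronic energy above the reactant at its lowest located minimum at ωB97M-V/def2-TZVP//B3LYP-D3(BJ)/def2-SVP in the gas phase was 3.5 kcal/mol too low. Across the whole step there is a reaction energy of -30.5 kcal/mol in electronic energy between the separate, relaxed molecules of the two sides at ωB97M-V/def2-TZVP//B3LYP-D3(BJ)/def2-SVP in the gas phase.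

The remaining question is how far the bonds have come at the saddle point. The path has a single stage. The charges are IAO charges and the bond orders are of Wiberg's kind, in the IAO basis, at B3LYP-D3(BJ)/def2-SVP. The two new bonds carry a C3-C9 bond order of 0.46 at the transition state and a C5-C2 bond order of 0.27. The bonds of the old diene stand at a C7-C6 bond order of 1.42, a C5-C7 bond order of 1.41 and a C6-C3 bond order of 1.38. The old dienophile bond has a C2-C9 bond order of 1.41. Measured along the way from start to finish, C3-C9 stands at 47% of its change in bond order, and C5-C2 stands at 29% of its change in bond order. On average the two forming bonds stand at 38% of their change in bond order, with a synchronicity of 0.76 at the transition state. The blind forecast that the transition state would be central does not hold: the saddle point is early.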